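Notes to self, from the drawing: in `C[N+:8](C)([O-:1])[C@@:2]1(C2OCCO2)CC[CH2:3]1>>C[N:8](C)[OH:1].C1COC([C:2]2=[CH:3]CC2)O1`, C2 carries N8 and, through its acetal carbon, a dioxolane ring, and the neighbouring C3 is a ring methylene that bears H3. As drawn, from left to right, this step is a Cope elimination. The reactant `C[N+:8](C)([O-:1])[C:2]1(C2OCCO2)CC[CH2:3]1` is a cyclobutane, and C2 and C3 are adjacent members of its four-membered ring. N8 bears two methyl groups and O1, with a formal positive charge on N8 and a formal negative charge on O1. The atoms O1, N8, C2, C3 and H3 make a chain, and its two ends, O1 and H3, are the pair that becomes bonded. H3 passes from C3 to O1: H3-C3 breaks and H3-O1 forms. C2-N8 breaks as well, which leaves N8, its two methyl groups and O1 as the neutral `CN(C)O`, with no formal charges. C3-C2 rises to a double bond. The other product, `[CH:3]1=[C:2](C2OCCO2)CC1`, is a cyclobutene with the dioxolane ring on C2, and C3 keeps a single hydrogen. One level serves throughout, B3LYP-D3(BJ)/def2-SVP, and the energies are electronic; no structure was relaxed in a solvent model: each such model acts on the gas-phase geometries as they are; as its zero a barrier has the reactant at its lowest located minimum. This step has a barrier of 21.7 kcal/mol in the gas phase and one of 26.3 kcal/mol in a conductor-like polarizable continuum model of acetonitrile; the shift with the change of medium is +4.6 kcal/mol. Looking at all 73 counted steps of this class, the median shift of the barrier is +4.5 kcal/mol; eight of ten lie between +2.5 kcal/mol and +5.5 kcal/mol; this step belongs to those counted and lies within that span. For a further step that belongs to this class, add 4.5 kcal/mol to its barrier in the gas phase to estimate the one in the conductor-like model of acetonitrile; the margin on that is 2.0 kcal/mol (so far does the span reach from its median); such a margin leaves the continuum model's own error aside. With this step's own numbers the rule reads 21.7 kcal/mol plus 4.5 kcal/mol, or 26.2 kcal/mol, while the conductor-like model of acetonitrile gives 26.3 kcal/mol; the gap, 0.1 kcal/mol, lies inside the margin; with nothing added the gap would be 4.6 kcal/mol. With the geometries unchanged, a better level, ωB97M-V/def2-TZVP, gives this step a gas-phase barrier of 30.9 kcal/mol.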